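The forecaster pictured a single molecule coming apart in one motion on seeing these structures. The step as drawn is `CC(C)C[C:2]1=[CH:6][C:3](=[O:10])[C:4](=[O:9])[O:5]1>>CC(C)C[C:2]([CH:6]=[C:3]=[O:10])=[O:5].[C-:4]#[O+:9]`. The step drawn here, read from left to right, is a loss of carbon monoxide from a furan-2,3-dione to an alpha-oxoketene.

What can be read off the drawing? The left side holds a five-membered ring made of C2, C6, C3, C4 and O5. C4 carries O9 and is bonded to both O5 and C3, while C3 carries O10. C2 bears the branched alkyl chain and is joined to C6 by a double bond. On the right, C4 has left with O9 as carbon monoxide, so O5-C4 and C4-C3 break. The open chain that remains has O5 on C2 and O10 on C3. O5-C2 rises to a double bond, C3-C6 rises to a double bond, C4-O9 rises to a triple bond, and C6-C2 drops to a single bond.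

How far should each breaking bond stretch at the transition state? The forecaster reasoned that C4-C3 was a single bond between two electron-poor carbonyl carbons. It thought that such a bond would be intrinsically weak. The forecaster expected C4-C3 to be clearly stretched at the transition state. For O5-C4 the forecaster reasoned that O5 could go on donating into C4 while that bond loosened. That bond was expected to be only moderately stretched.

How high should the barrier be? The forecaster reasoned that the height would depend on how far both bonds had to stretch before the new pi bonds at O5-C2 and C3-C6 could form. The forecaster judged that the step would need heating but not forcing conditions.

Where should the transition state sit? The forecaster pictured it roughly midway along the path.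

Now the height of the climb. What follows is enthalpy at PBE0-D3(BJ)/def2-TZVP on geometries from B3LYP-D3(BJ)/def2-SVP in the gas phase wherever nothing else is named, with each barrier counted from the minimum at the reactant end of the path. For this step the calculation gives a 29.3 kcal/mol barrier in enthalpy above the minimum at the reactant end of the path at PBE0-D3(BJ)/def2-TZVP//B3LYP-D3(BJ)/def2-SVP in the gas phase. The blind forecast of 31.0 kcal/mol for the barrier in enthalpy above the minimum at the reactant end of the path at PBE0-D3(BJ)/def2-TZVP//B3LYP-D3(BJ)/def2-SVP in the gas phase lies 1.7 kcal/mol over the calculated value and counts as a hit. The full step carries a reaction energy in enthalpy between the minima at the two ends of the path at PBE0-D3(BJ)/def2-TZVP//B3LYP-D3(BJ)/def2-SVP in the gas phase that comes to 20.4 kcal/mol.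

Next come the two ring bonds, one at a time. For the carbon-oxygen bond, the optimised reactant has O5-C4 at 1.39 Å at the reactant end of the path, and the optimised saddle structure shows O5-C4 at 2.06 Å at the transition state. The forecast of 1.72 Å for O5-C4 is 0.34 Å shorter than the calculated value.

Then the carbon-carbon bond between the two carbonyl carbons. The same reactant has C4-C3 at 1.56 Å at the reactant end of the path, and the same saddle structure shows C4-C3 at 2.08 Å at the transition state. The forecast of 2.05 Å for C4-C3 is 0.03 Å shorter than the calculated value and counts as a hit.

The electrons come next. By bond order is meant the Wiberg bond order in the IAO basis, by charge the IAO charge, at B3LYP-D3(BJ)/def2-SVP. The atom shared by the two breaking bonds appears as C4 with a charge of 0.47 e at the reactant end of the path and as C4 with a charge of 0.27 e at the transition state. At the oxygen end of the ring, the calculation has O5 with a charge of -0.32 e at the reactant end of the path and O5 with a charge of -0.41 e at the transition state. At the carbon end, it has C3 with a charge of 0.30 e at the reactant end of the path and C3 with a charge of 0.43 e at the transition state.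

What does the bonding look like at the saddle? Within the chain that stays behind, the calculation has a bond order of 1.58 for O5-C2 and a bond order of 1.44 for C3-C6. The bond between them carries a bond order of 1.21 for C6-C2. The two carbonyl groups show a bond order of 2.38 for C4-O9 and a bond order of 1.95 for C3-O10.

How far have the breaking bonds come? The same structure has a bond order of 0.26 for O5-C4 and a bond order of 0.36 for C4-C3. O5-C4 stands at 74% of its change in bond order, and C4-C3 stands at 59% of its change in bond order. At the transition state, C4-C3 is less advanced than O5-C4. The two breaking bonds have made 67% of their change in bond order on average at the transition state, and the structure has a synchronicity of 0.88 at the transition state. Along the path the bonds change in one stage. The blind forecast that the transition state would be central does not hold: this is a late transition state. For steps of this kind the more reliable ωB97M-V/def2-TZVP puts the reaction energy about 11 kcal/mol lower than PBE0-D3(BJ)/def2-TZVP does, which would make it about +9 kcal/mol in enthalpy for this step.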